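How high is the barrier for `COC(=O)[N-:2]/[N+:5](C)=[N:7]/C.C[Se][CH:6]=[CH2:3]>>COC(=O)[N:2]1[N:5](C)[N:7](C)[CH2:3][C@H:6]1[Se]C`, and how much does that number depend on the level of theory?

Let's start with the bonds that have to be made and broken. N7-C3 forms and N2-C6 forms, and these two new bonds close a five-membered ring through N2, N5, N7, C3 and C6. N7-N5 drops to a single bond. C3-C6 drops to a single bond as well. The drawing shows no bond breaking outright. Now look at where the groups sit. N2 carries the methyl ester group, and N5 and N7 each carry a methyl group. On the alkene, C6 bears the methylseleno group and C3 is the methylene end. The negative charge on N2 and the positive charge on N5 are both gone from the drawn product, which is neutral at every atom.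

As drawn, from left to right, this step is a 1,3-dipolar cycloaddition of an azimine to an alkene.

The saddle point and the minima on both sides were optimised at B3LYP-D3(BJ)/def2-SVP, and the saddle point is exo, with methylseleno as the reference group. Its reacting atoms form a ring of five atoms. The two other levels, B3LYP/6-31G(d) and M06-2X/6-31G(d), are single points on those geometries. That leaves three questions for you to keep in mind. What does each of the other levels do to the barrier? How high is the barrier at each level? And what becomes of the reaction energy?

To keep the energies straight, note that what follows is electronic energy at B3LYP-D3(BJ)/def2-SVP in the gas phase wherever nothing else is named, with each barrier counted from the separated molecules. We can take the two other levels one after the other. Set against B3LYP-D3(BJ)/def2-SVP, B3LYP/6-31G(d)//B3LYP-D3(BJ)/def2-SVP raises the barrier, counted from the separated molecules, by 9.5 kcal/mol, both in electronic energy in the gas phase. Moving on to the next name, set against B3LYP-D3(BJ)/def2-SVP, M06-2X/6-31G(d)//B3LYP-D3(BJ)/def2-SVP raises the barrier, counted from the separated molecules, by 3.0 kcal/mol, both in electronic energy in the gas phase.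

Now for the barriers themselves, in the same order of levels, with the geometry's own level in front. Keeping the structures of the saddle point and of the minima on both sides as B3LYP-D3(BJ)/def2-SVP gave them, the barrier in electronic energy above the separated molecules in the gas phase is 5.8 kcal/mol at B3LYP-D3(BJ)/def2-SVP, 15.3 kcal/mol at B3LYP/6-31G(d) and 8.8 kcal/mol at M06-2X/6-31G(d).

The other end of the path is the ring product `COC(=O)N1[C@H]([Se]C)CN(C)N1C`. For the whole step, the calculation has a -45.8 kcal/mol reaction energy in electronic energy between the separate, relaxed molecules of the two sides at B3LYP-D3(BJ)/def2-SVP in the gas phase. The next entry for the same step is a -35.3 kcal/mol reaction energy in electronic energy between the separate, relaxed molecules of the two sides at B3LYP/6-31G(d)//B3LYP-D3(BJ)/def2-SVP in the gas phase. The remaining entry is a -52.8 kcal/mol reaction energy in electronic energy between the separate, relaxed molecules of the two sides at M06-2X/6-31G(d)//B3LYP-D3(BJ)/def2-SVP in the gas phase. Outside that comparison, ωB97M-V/def2-TZVP, which benchmarks usually find more accurate, gives this step a barrier of 13.6 kcal/mol and a reaction energy of -47.0 kcal/mol on the same geometries.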